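The structures of this step, `Clc1ccc([C:3]2=[CH:8][C@H:1]3O[C@@H:7]2[CH:5]=[CH:6]3)cc1>>Clc1ccc(-[c:3]2[cH:8][cH:1]o[cH:7]2)cc1.[CH:6]#[CH:5]`, place a chlorophenyl group on C3 and one hydrogen on each of C1, C5, C6, C7 and C8. The reactant is a bridged bicycle with C1 and C7 as its two bridgeheads. Three bridges link them: the oxygen atom alone, the pair C8 and C3, and the pair C6 and C5. C8-C3 is drawn as a double bond and C5-C6 as a second one, so the chlorophenyl group stands on one alkene and the other alkene carries hydrogens alone. Each bridgehead is bonded to the oxygen, to one hydrogen and to two carbons. The six labelled carbons close a six-membered ring, and the oxygen divides it into two five-membered rings, one holding C8 and C3 and the other holding C5 and C6. The product side keeps the five-membered ring that holds C8 and C3: the oxygen, C1, C8, C3 and C7 make up a furan with the chlorophenyl group on C3. C5 and C6 leave as acetylene, so one molecule gives two. Reading across the arrow, C1-C6 breaks and C7-C5 breaks, and these are the two bonds that tie the unsubstituted bridge to the bridgeheads. Both carbon-oxygen bonds stay in place, and no new bond forms between atoms that were apart. Within the departing pair, C5-C6 rises to a triple bond. Within the furan, C1-C8 rises to a double bond, C3-C7 rises to a double bond and C8-C3 drops to a single bond. C3 keeps its bonds to C8, to C7 and to the chlorophenyl group in the same step. How high is the saddle point between the one molecule and the two? Each number in a solvent rests on single points at the gas-phase geometries, in electronic energy at B3LYP-D3(BJ)/def2-SVP, and is set against the gas phase; the barrier is counted from the minimum at the reactant end of the path; up to 0.5 kcal/mol counts as about the same. For this step the calculation finds a barrier of 37.0 kcal/mol in the gas phase. The conductor-like model leaves the barrier unchanged to the tenth of a kcal/mol in acetonitrile and leaves it unchanged to the tenth of a kcal/mol in toluene: both count as about the same as in the gas phase. SMD raises the barrier by 1.1 kcal/mol in acetonitrile and raises it by 1.6 kcal/mol in toluene. The two continuum models part most for toluene: SMD gives a barrier 1.6 kcal/mol higher than the conductor-like model. Charges are IAO charges. The labelled atoms are the six ring carbons C1, C3, C5, C6, C7 and C8 of the bicycle as drawn: C1-C6 and C7-C5 break, C1-C8 and C3-C7 rise to double bonds, C8-C3 drops to a single bond and C5-C6 rises to a triple bond. The labelled atoms bear about as much charge, whatever its sign, at the transition state as at the reactant end of the path. In every 100 steps computed alike whose labelled atoms bear about as much charge, signs aside, at the transition state, acetonitrile in the conductor-like model lowers the barrier in 48, raises it in 17 and leaves it about the same in 35: this step belongs to the 35 with about the same barrier; in SMD acetonitrile raises this step's barrier.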